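`c1(ccc(cc1)OCCCOc1[c:6]c(OC[CH:1]=[CH2:7])c(cc1)Cl)-n1cccc1`

What does it cost the ring carbon C6 to bond to the far carbon of the allyl group in `c1(ccc(cc1)OCCCOc1[c:6]c(OC[CH:1]=[CH2:7])c(cc1)Cl)-n1cccc1>>c1cccn1-c1ccc(OCCCOc2ccc(Cl)c3[c:6]2[CH2:7][CH:1]CO3)cc1`?

In kind, the step is a closure of a six-membered ring by an aryl radical onto an allyl group.

Which bonds have to change? As drawn, C7-C6 forms and C7-C1, the double bond of the allyl group, turns into a single bond. No bond breaks as drawn. In the product, C1 carries the unpaired electron.

What sits around the reacting atoms? C6 bears no hydrogen and lies between two ring carbons, each carrying an ether oxygen. One oxygen holds the allyl group, tied through its methylene to C1. The other opens a three-carbon chain to a second benzene ring, which bears a pyrrole ring through its nitrogen. The chlorine stands on the ring carbon next to the one bearing the allyl ether oxygen.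

How far apart are the two carbons of the new bond at the saddle point? The optimised structures show a C7-C6 separation of 2.36 Å at the saddle and a C7-C6 distance of 1.51 Å at the product end of the path.

What happens at the double bond? The computed geometries give C7-C1 measuring 1.32 Å at the start of the path, a C7-C1 distance of 1.34 Å in the transition state and a C7-C1 distance of 1.49 Å at the path's end.

How high is the barrier to this closure? The origin of the energies and structures is OrbMol v2, which is a neural network potential. Here, gas-phase free energy (1 atm, 298 K, low modes after Grimme) is meant, counted from the minimum at the start of the path. The computation returns a 7.3 kcal/mol barrier. The path began from one initial conformer.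

And what is the energy balance of the whole step? The closure comes with a reaction energy of -38.1 kcal/mol, from start to end of the path. The potential was fitted to ωB97M-V/def2-TZVPD.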